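Which bonds does the step `C[N+:1](=[CH2:8])[C-:4](c1ccco1)[CH:7]=[C:10](C)[CH3:5]>>C[N:1]([CH3:8])/[C:4](c1ccco1)=[CH:7]\[C:10](C)=[CH2:5]` make and break, and what stands on each of its two sides?

H5-C8 has to be made and H5-C5 has to be broken. As drawn, from left to right, this step is a [1,6] shift of hydrogen from a methyl group, cis to the dipole on the far carbon of the vinyl group, to the methylene end of a vinyl azomethine ylide, giving an N-methyl-1-aminodiene.

The reactant, `[CH2:8]=[N+:1](C)[C-:4]([CH:7]=[C:10](C)[CH3:5])c1ccco1`, has no net charge but carries two formal charges as drawn: plus on N1 and minus on C4. In it, C5 is a methyl carbon with three hydrogens, H5 among them. C8 is a methylene carbon with two hydrogens, joined to N1 by a double bond. A methyl group sits on N1, and a furan ring sits on C4, attached through the ring carbon next to the oxygen.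

The product, `[CH2:5]=[C:10](C)/[CH:7]=[C:4](/c1ccco1)[N:1](C)[CH3:8]`, carries no formal charge. The new bond H5-C8 makes C8 a methyl carbon, so N1 is a neutral amine nitrogen bearing two methyl groups. With H5-C5 lost, C5 is a methylene end with two hydrogens. N1-C8 drops to a single bond and C10-C7 drops to a single bond. C7-C4 rises to a double bond and C5-C10 rises to a double bond. These two double bonds make up the diene of the product, and the amine nitrogen N1 stands on its end carbon C4. As drawn, N1 and C10 lie cis across the C7-C4 double bond.

Throughout this class one molecule becomes another; the level is B3LYP-D3(BJ)/def2-SVP in the gas phase, for geometries and harmonic frequencies too; for both reaction energies the reactant side's energy is taken off the product side's: a difference between the reactant and the product, each at its lowest located minimum; each species counts as an ideal gas at 1 atm, 298.15 K; what is called the entropy term is minus the temperature times the change of entropy: plus where entropy is lost, minus where it is gained. This step's reaction energy is -16.9 kcal/mol in electronic energy and -16.7 kcal/mol in free energy: a correction of +0.2 kcal/mol. This correction is made of +0.6 kcal/mol in zero-point energy and thermal enthalpy and -0.4 kcal/mol in the entropy term. Taking every class together, over 17,607 computed steps in which one molecule becomes another, none larger than 26 non-hydrogen atoms, the median correction is +0.1 kcal/mol, four in five from -1.6 kcal/mol to +3.1 kcal/mol; for any such step of a class not counted here the rule by the count of molecules lets the electronic reaction energy stand as the estimate; margin 3.0 kcal/mol. For the 127 steps counted in this class alone the correction has a median of +1.4 kcal/mol and spans +0.3 kcal/mol to +2.5 kcal/mol in four cases of five; the step told here stands under that range. The class's rule gives a further step's reaction energy in free energy as its electronic reaction energy plus 1.4 kcal/mol, and its margin is 1.1 kcal/mol, and at least four in five of the counted corrections lie that near the median; neither margin says how accurate a reaction energy is at this level: each measures the spread of the correction; 1.1 kcal/mol on a median correction of 1.4 kcal/mol: more than half: what the class adds for a further step is the direction of the correction more than a number. Here the rule by the count of molecules leaves -16.9 kcal/mol as it stands, and the calculation gives -16.7 kcal/mol: a gap of 0.2 kcal/mol, inside that rule's margin of 3.0 kcal/mol. Worked with the class's median, -16.9 kcal/mol plus 1.4 kcal/mol comes to -15.5 kcal/mol, which lies 1.2 kcal/mol from the computed -16.7 kcal/mol, outside the class's margin of 1.1 kcal/mol; the nearer estimate is the one by the count of molecules.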